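`Fc1c(F)c(F)c([C@@H:1]2O[CH2:9][CH:3]=[CH:4]2)c(F)c1F`

H1-H9 forms, and H1-C1 and C9-H9 break, in the step `Fc1c(F)c(F)c([C@@H:1]2O[CH2:9][CH:3]=[CH:4]2)c(F)c1F>>Fc1c(F)c(F)c(-[c:1]2o[cH:9][cH:3][cH:4]2)c(F)c1F.[H][H]`. That makes one bond made and two broken, and the two broken bonds are the ones that hand over the hydrogens of the new one. The step drawn here, read from left to right, is a loss of dihydrogen from a five-membered ring (a 1,4-elimination across the ring).

Take the reactant apart by eye. In `Fc1c(F)c(F)c([C@H:1]2[CH:4]=[CH:3][CH2:9]O2)c(F)c1F` the five-membered ring holds four carbons and one oxygen. C1 carries H1 and a benzene ring with five fluorine atoms on it. C9 carries H9 and one further hydrogen. The ring oxygen joins C1 to C9, and the double bond of the reactant lies between C3 and C4. The two hydrogens that leave therefore stand on the two carbons that flank the oxygen.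

What does the ring have to become? On the right stand `Fc1c(F)c(F)c(-[c:1]2[cH:4][cH:3][cH:9]o2)c(F)c1F` and `[H][H]`. The same five ring atoms remain, and the fluorinated ring stays on C1. C1-C4 rises to a double bond. C3-C9 rises to a double bond. C4-C3 drops to a single bond. The ring oxygen keeps its two bonds to carbon. Three ring bonds therefore change their order, on top of the three bonds named at the start.

How do the atoms stand on the way up? Two conventions come in here. Energies are given in electronic energy at B3LYP-D3(BJ)/def2-SVP in the gas phase, unless something else is named, and a barrier is counted from the minimum at the reactant end of the path. Also, by bond order is meant the Wiberg bond order in the IAO basis. On the climb, look at the gap between H1 and H9 and at the bonds that tie each hydrogen to its carbon. At 28% of the stretch of the path in which the bonds change the electronic energy at B3LYP-D3(BJ)/def2-SVP in the gas phase is 48.7 kcal/mol above the minimum at the reactant end of the path, with H1-H9 at 1.22 Å (bond order 0.24), H1-C1 at 1.42 Å (0.60), C9-H9 at 1.36 Å (0.65).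

Where on the path does the transition state lie, and where does it stand among the bond changes? The transition state lies at 38% of the stretch of the path in which the bonds change. Judged by how far the bond changes have come, the transition state is central.

How high is that saddle point? The climb to it is a 51.6 kcal/mol barrier in electronic energy above the minimum at the reactant end of the path at B3LYP-D3(BJ)/def2-SVP in the gas phase. Beside it stands a 55.2 kcal/mol barrier in electronic energy above the minimum at the reactant end of the path at ωB97M-V/def2-TZVP//B3LYP-D3(BJ)/def2-SVP in the gas phase.

Do the two breaking bonds change together or one after the other? Along the path the bonds change in one stage. Along the path H1-C1 and C9-H9 change together. H1-C1 and C9-H9 are about equally far along at the transition state. Bond by bond, H1-C1 reaches half of its change at 37% of the stretch of the path in which the bonds change, and C9-H9 reaches half of its change at 39% of that stretch. And where does the new bond stand on the same scale? H1-H9 reaches half of its change at 42% of that stretch.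

The eye now goes to the same three bonds, H1-H9, H1-C1 and C9-H9, on the other side of the saddle point. Look at the pair of hydrogens and at the distance from each one to its old carbon. At 92% of the stretch of the path in which the bonds change the electronic energy at B3LYP-D3(BJ)/def2-SVP in the gas phase is 25.5 kcal/mol above the minimum at the reactant end of the path, with H1-H9 at 0.77 Å (bond order 0.91), H1-C1 at 2.05 Å (0.05), C9-H9 at 2.02 Å (0.06). At 92% of that stretch the path is not yet at its end: the energy there lies 16.9 kcal/mol above the minimum at the product end of the path. The whole step carries a reaction energy of 8.6 kcal/mol in electronic energy between the minima at the two ends of the path at B3LYP-D3(BJ)/def2-SVP in the gas phase.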